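We begin with what the drawing gives us: `O=c1o[cH:9][cH:3][c:8](-c2ccccc2)[cH:2]1.CO[C:4]#[CH:1]>>CO[C:4]1=[CH:1][C@@H:2]2C(=O)O[C@H:9]1[CH:3]=[C:8]2c1ccccc1`. Let us walk around the ring of `O=c1[cH:2][c:8](-c2ccccc2)[cH:3][cH:9]o1`. A phenyl group stands on C8, the lactone carbonyl carbon is bonded to C2, and the ring oxygen is bonded to C9. The alkyne `[CH:1]#[C:4]OC` carries a methoxy group on C4 and a hydrogen on C1. Our second member has a hydrogen on C4, and its alkyne is `[CH:1]#[CH:4]`. Two bonds form in both members, C2-C1 and C9-C4, while C1-C4 drops from a triple to a double bond, C2-C8 and C3-C9 drop to single bonds, and C8-C3 rises to a double bond in the bridged lactone. The one group we change sits directly on an atom that gains a bond.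

Let us see what the forecaster reasoned from the structures alone. The forecaster reasoned that the lactone carbonyl would draw density out of the ring. It reasoned that such a ring should react best with an electron-rich partner. The forecaster expected the alkyne of the hydrogen member to be a weak partner. The forecaster thought the methoxy group would raise the occupied orbital of the alkyne and polarize it to suit the ring. The forecaster concluded that the methoxy member would have the lower barrier, and it guessed a figure for the gap.

What follows is electronic energy at ωB97M-V/def2-TZVP on geometries from B3LYP-D3(BJ)/def2-SVP in the gas phase wherever nothing else is named, with each barrier counted from the separated molecules. The blind forecast that the methoxy member would have the lower barrier holds: the barrier in electronic energy above the separated molecules at ωB97M-V/def2-TZVP//B3LYP-D3(BJ)/def2-SVP in the gas phase for the hydrogen member, 23.1 kcal/mol, is higher than that for the methoxy member, 21.8 kcal/mol. As to the size of the difference, the blind forecast of 4.0 kcal/mol for the gap by which the methoxy member would lie below the other, both barriers taken in electronic energy above the separated molecules at ωB97M-V/def2-TZVP//B3LYP-D3(BJ)/def2-SVP in the gas phase, came out 2.7 kcal/mol too large. Setting the two members side by side, the barrier in electronic energy above the separated molecules at ωB97M-V/def2-TZVP//B3LYP-D3(BJ)/def2-SVP in the gas phase of the methoxy member lies 1.3 kcal/mol below that of the hydrogen member.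

Now we go to the two transition states and take the new bonds one at a time. We keep the changed group in view: it stands on C4, and C9-C4 is the new bond at that carbon. By bond order is meant the Wiberg bond order in the IAO basis, at B3LYP-D3(BJ)/def2-SVP. The two members are about the same in the C9-C4 distance, the mean share of their change in bond order that the two forming bonds have made and the synchronicity, all at the transition state.

We go across the alkyne to the other new bond, at C1. C2-C1 at the transition state of the hydrogen member, 2.23 Å, is shorter than that bond at the transition state of the methoxy member, 2.30 Å. Within each member, we can set the two distances against each other. C9-C4 at the transition state of the methoxy member, 2.20 Å, is shorter than C2-C1, 2.30 Å, and C2-C1 at the transition state of the hydrogen member, 2.23 Å, and C9-C4, 2.22 Å, are about the same. What about the progress of the two bonds in each member? At the transition state of the methoxy member, C9-C4 and C2-C1 are about equally far along, and at the transition state of the hydrogen member, C9-C4 and C2-C1 are about equally far along. And where on the path do we stand at these saddle points? In the calculation, the transition state is early in both members.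

Where does each step end? The reaction energy in electronic energy between the separate, relaxed molecules of the two sides at ωB97M-V/def2-TZVP//B3LYP-D3(BJ)/def2-SVP in the gas phase for the methoxy member, -49.7 kcal/mol, is lower than that for the hydrogen member, -40.1 kcal/mol.

Does the barrier go along with the C2-C1 distance at the transition state?

In this pair the lower barrier in electronic energy above the separated molecules at ωB97M-V/def2-TZVP//B3LYP-D3(BJ)/def2-SVP in the gas phase goes with the longer C2-C1 distance at the transition state.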